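In `C/[C:3]([CH3:2])=[CH:5]/[CH:6]=[N:9]/c1cccc(C(F)(F)F)c1>>C[C:3](=[CH2:2])/[CH:5]=[CH:6]\[NH:9]c1cccc(C(F)(F)F)c1`, the bond to be made is H2-N9 and the bond to be broken is H2-C2: hydrogen H2 leaves the methyl carbon C2 and settles on the imine nitrogen N9. The reactant is a neutral, open-chain imine whose reacting atoms run in the sequence C2, C3, C5, C6, N9, with the moving hydrogen starting at one end of that chain of five heavy atoms and ending at the other. C3 carries C2 and a second methyl group, which bears no label, and it is double-bonded to C5. C2 stands cis to C6 across that double bond. C5 and C6 each bear one hydrogen and are joined by a single bond, and C6 is double-bonded to N9. On N9 sits a benzene ring with a trifluoromethyl group meta to the nitrogen. In the same step, C2-C3 rises to a double bond, C3-C5 drops to a single bond, C5-C6 rises to a double bond and C6-N9 drops to a single bond. In the product, C2 is a methylene end, N9 is an amine nitrogen bearing the former H2 and the benzene ring, and C3 and N9 stand cis across the new double bond between C5 and C6.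

38 reactions that we have computed ourselves make up a card (the numbers of one class's reactions, counted together) of this reaction's class: each is, as drawn, a [1,5] sigmatropic shift of hydrogen from a methyl group, cis to the imine carbon and facing the lone pair of nitrogen, to the nitrogen of a 1-azadiene, giving a dienamine; all of them start from an aldimine of 3-methylbut-2-enal with a carbon group on nitrogen or an N-methyl aldimine of a 2-substituted 3-methylbut-2-enal. The setting: electronic energy, ωB97M-V/def2-TZVP//B3LYP-D3(BJ)/def2-SVP, the gas phase; a barrier is measured from the minimum at the reactant end of the path. From 28.1 kcal/mol to 29.5 kcal/mol run the middle eight tenths of the card's barriers; the median of all is 28.9 kcal/mol. The card's test on itself: each member is left out in turn and given the median of the others; the mean absolute error is 0.5 kcal/mol, and 100% of the estimates lie within two kcal/mol. Left out in its turn, this reaction is given 28.9 kcal/mol. Calculated, this reaction's barrier is 29.1 kcal/mol. This reaction's barrier falls inside the span of eight of ten of the card's barriers. The estimate came out 0.2 kcal/mol too low, a miss smaller than the card's mean error of 0.5 kcal/mol. At the saddle point, H2-N9: between 1.31 Å and 1.33 Å in eight of ten of the card's reactions, 1.32 Å by the card's estimate, 1.32 Å in the calculation; H2-C2: between 1.39 Å and 1.41 Å in eight of ten of the card's reactions, 1.40 Å by the card's estimate, 1.40 Å in the calculation.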